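Here is the step, `[H]/[N:4]=[C:8](\N)N[O:5][C:2](=O)O>>N[C@:8]1([NH:4][C:2](=O)O)N[O:5]1`, and you start from the groups on the reacting atoms: C8 carries three nitrogens, and C2 carries a carbonyl oxygen and a hydroxyl group. The class of this step gathers steps that start from one molecule, drawn from a public data set and recomputed alike, in each of which, as here, a carbon-nitrogen bond forms, a carbon-oxygen bond forms, a carbon-oxygen bond breaks and a carbon-nitrogen double bond becomes a single bond. The sorting looks at the changing bonds and at which of them share an atom, at nothing beyond in the molecule; the members hold up to 9 non-hydrogen atoms. What is this molecule? It is a neutral, open-chain guanidine with a carboxyl group bound through oxygen to one of its nitrogens. Which nitrogen on C8 is N4? It is the one joined by the double bond, and it carries one hydrogen. The second nitrogen on C8 is an amino group, and the third carries one hydrogen and links C8 to O5, which is bonded to C2. What has to change? In the same step C2-O5 breaks, C2-N4 forms, C8-O5 forms and C8-N4 drops to a single bond. And what is new in the product? A three-membered ring of C8, O5 and the linking nitrogen. Outside that ring C8 bears the amino group and N4. N4 now bears C2 as a carbamic acid group, and C8 is drawn as a stereocentre. Barriers from the minimum at the reactant end of the path, in electronic energy, in the gas phase, on geometries optimised at B3LYP-D3(BJ)/def2-SVP. 52.1 kcal/mol at B3LYP-D3(BJ)/def2-SVP, 49.5 kcal/mol at ωB97M-V/def2-TZVP: this step's barrier moves by -2.6 kcal/mol between the two. Eight of ten of the 74 steps of its class computed alike show a move between -3.3 kcal/mol and +3.1 kcal/mol, with a median of +0.9 kcal/mol: this step lies inside that span. Here the allowance outweighs the class's median move, +0.9 kcal/mol; take the barrier at B3LYP-D3(BJ)/def2-SVP of a next step computed alike and add the median of its class; the barrier at ωB97M-V/def2-TZVP should lie within 4.2 kcal/mol of that: of the steps counted, eight of ten or more bear that out. Taken as it is, this step's barrier at B3LYP-D3(BJ)/def2-SVP misses the one at ωB97M-V/def2-TZVP by 2.6 kcal/mol; once the median is added the distance is 3.5 kcal/mol (the sum: 53.0 kcal/mol): within the allowance; on this step the median added makes the miss larger, not smaller. The 74 steps counted include this step.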